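The two partners are `C[C:9](=[O:1])O`, whose carbonyl carbon C9 carries a methyl group, a hydroxyl group and the doubly bonded oxygen O1, and `[CH2:3]1CC[NH:2][CH2:7]1`, a saturated ring of five atoms in which the nitrogen N2 bears the hydrogen H2. In that ring C7 is the methylene group next to N2, and C3 is the methylene group next to C7. The labelled reaction is `C[C:9](O)=[O:1].C1C[CH2:3][CH2:7][NH:2]1>>C[C:9](O)([OH:1])[CH2:3]CC[N:2]=[CH2:7]`. In the product `[CH2:7]=[N:2]CC[CH2:3][C:9](C)(O)[OH:1]` the ring is open. C3-C7 breaks, and C9-C3 forms in its place. N2-H2 breaks, and O1-H2 forms. As drawn, C7-N2 rises to a double bond and C9-O1 drops to a single bond, so C9 ends with two hydroxyl groups and C7 as a terminal methylene group on the imine nitrogen. The reacting atoms form a ring of six atoms at the transition state.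

From the structures alone, the forecaster reasoned that nothing would assist this exchange. The carbon-carbon bond to be cut was thought to be an ordinary saturated one, and the forecaster judged that the secondary amine nitrogen could give it only a limited push. The forecaster pictured C3 as a carbanion-like methylene end lacking any stabilising group, and it reasoned that the acid carbonyl would be a weak electrophile. With two heavy-atom bonds among those that change, the forecaster expected a barrier beyond that of any useful thermal process. The forecaster argued that the carbon-carbon cleavage would be the hard motion and should therefore run before the proton is handed over. The proton was expected to move once O1 took up negative charge from the incoming carbon. The forecaster concluded that the transition state would sit late, close to the ring-opened imine. It expected two stages behind a single saddle point: an exchange of the carbon-carbon bonds, then the proton transfer.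

Two conventions are needed for the path. For the energies, what follows is electronic energy at B3LYP-D3(BJ)/def2-SVP in the gas phase wherever nothing else is named, with each barrier counted from the complex of the two partners. For the bonds, by bond order is meant the Wiberg bond order in the IAO basis.

The point to examine at the top of the path is how the two carbon-carbon contacts of C3 stand against the two contacts of H2. In the calculation, 52% into the stretch of the path in which the bonds change, the electronic energy at B3LYP-D3(BJ)/def2-SVP in the gas phase stands at 75.4 kcal/mol above the complex of the two partners; C9-C3 is 2.15 Å long (bond order 0.46), O1-H2 is 1.53 Å long (0.18), C3-C7 is 2.47 Å long (0.25), N2-H2 is 1.08 Å long (0.70). This summit corresponds to a barrier of 75.4 kcal/mol in electronic energy above the complex of the two partners at B3LYP-D3(BJ)/def2-SVP in the gas phase; a single-point energy on the same geometry yields a barrier of 82.7 kcal/mol in electronic energy above the complex of the two partners at ωB97M-V/def2-TZVP//B3LYP-D3(BJ)/def2-SVP in the gas phase. On the height, the blind forecast of 65.0 kcal/mol for the barrier in electronic energy above the complex of the two partners at B3LYP-D3(BJ)/def2-SVP in the gas phase lies 10.4 kcal/mol under the calculated value.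

Where does this summit lie among the bond changes? The blind forecast that the transition state would be late does not hold: judged by how far the bond changes have come, the transition state is central.

Now the sequence. The forecast that C3-C7 would change before N2-H2 along the path holds: along the path N2-H2 lags behind C3-C7. The two bonds of H2 can be set side by side as well: along the path N2-H2 and O1-H2 change together.

Whether the changes separate into distinct phases is a related matter. The blind forecast that the path would run in two stages does not hold: along the path the bonds change in one stage.

What remains is the product end, where the thing to look at is the position of H2 between N2 and O1 and the length of the new bond at C9. Near the close of the path, 99% into the stretch of the path in which the bonds change, the electronic energy at B3LYP-D3(BJ)/def2-SVP in the gas phase stands at 32.9 kcal/mol above the complex of the two partners; C9-C3 is 1.62 Å long (bond order 0.94), O1-H2 is 0.99 Å long (0.71), C3-C7 is 2.73 Å long (0.01), N2-H2 is 1.62 Å long (0.16).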